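Reading the groups off `[CH:7](CN(c1ncc(N2C(c3ccccc3C2=O)=O)c[c:8]1)C(=O)c1occc1C)=[CH2:9]>>[c:8]12c(N(C[C@@H:7]1[CH2:9])C(c1c(cco1)C)=O)ncc(N1C(=O)c3ccccc3C1=O)c2`: C8 is a carbon of the pyridine ring, next to the ring carbon that carries the amide nitrogen. That nitrogen also carries the allyl group, with C7 as its internal carbon and C9 as its terminal carbon. The amide carbonyl bears a methylfuran ring, and a phthalimide group sits on the pyridine ring. The unpaired electron sits on C8 in the reactant and on C9 in the product. C7-C8 forms, and C9-C7 drops to a single bond. The drawing shows a closure of a five-membered ring by an aryl radical at an allyl group.

The forecaster reasoned that an aryl radical with its electron in an orbital rich in s character should be very reactive. It reasoned that gaining a carbon-carbon sigma bond at the cost of an alkene pi bond should make the step strongly exothermic. The ring nitrogen and the phthalimide group should make the radical somewhat more electrophilic. The main costs were expected to be geometric. The short tether should keep the radical orbital off the ideal line of approach to C7. The forecaster pictured an early transition state with a long C7-C8 separation. It expected the tether to compress that separation somewhat.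

Now the geometry. The calculation shows a C7-C8 distance of 2.29 Å at the saddle, next to C7-C8 measuring 1.51 Å in the path's last minimum. The blind forecast of 2.30 Å for C7-C8 at the saddle point lay 0.01 Å too long. For the alkene bond, the optimised structures have C9-C7 measuring 1.33 Å at the start of the path, C9-C7 measuring 1.35 Å at the transition state and C9-C7 measuring 1.48 Å at the path's product end.

Next, the energies. Gas-phase electronic energy is meant, counted from the starting minimum. OrbMol v2 (a neural network potential) yielded the energies and structures. The step has a barrier of 1.5 kcal/mol. The blind forecast of 6.0 kcal/mol for the barrier lay 4.5 kcal/mol too high. Overall the step carries a -35.3 kcal/mol reaction energy, from start to end of the path. The path was traced from a single initial conformer. The potential approximates ωB97M-V/def2-TZVPD.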